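`C[N+:7](=[CH2:1])[C-:4](c1cccnc1)[CH:6]=[C:8](C)[CH3:2]>>C[N:7]([CH3:1])/[C:4](c1cccnc1)=[CH:6]\[C:8](C)=[CH2:2]`

`CC[C-:4]([N+:7](C)=[CH2:1])[CH:6]=[C:8](C)[CH3:2]>>CC/[C:4]([N:7](C)[CH3:1])=[CH:6]/[C:8](C)=[CH2:2]`

Taken from left to right as drawn, each of the two reactions is a [1,6] shift of hydrogen from a methyl group, cis to the dipole on the far carbon of the vinyl group, to the methylene end of a vinyl azomethine ylide, giving an N-methyl-1-aminodiene.

One change separates the two: C4 carries a 3-pyridyl group in the 3-pyridyl member and an ethyl group in the ethyl member. The rest of the drawing reads alike for both. Left-hand side: the ylide. N7 bears a formal plus charge and a double bond to the methylene carbon C1. C4 bears the formal minus charge and is joined to N7 and C6. C6 is double-bonded to C8, and C8 carries C2, the methyl carbon that holds H2. Right-hand side: the aminodiene, with no formal charges. C1 is a methyl carbon holding the former H2, and C2 is a terminal methylene carbon. H2-C1 forms and H2-C2 breaks. C6-C4 rises to a double bond and C2-C8 rises to a double bond. C8-C6 drops to a single bond and N7-C1 drops to a single bond. The changed group sits directly on C4 on both sides. C4 is an atom whose bonds change: the carbon with the formal minus charge on the left, a carbon of the C6-C4 double bond on the right. The two carbons that exchange H2 are further off: C1 lies beyond N7, and C2 lies beyond C6 and C8.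

Reaction energies are ranked with their signs, the more negative being the lower, and not ranked at 1.0 kcal/mol or less apart; the four reaction energies are electronic energies, computed for the gas phase; the same structures, those optimised at B3LYP-D3(BJ)/def2-SVP, are used at both levels; right-hand side less left-hand side, taken between the reactant and the product, each at its lowest located minimum: that is either member's reaction energy.

The reaction energies at B3LYP/def2-SVP are -18.5 kcal/mol (the 3-pyridyl member) and -20.3 kcal/mol (the ethyl member); the ethyl member's reaction energy is the lower of the two, by 1.8 kcal/mol.

At B3LYP-D3(BJ)/def2-SVP, -18.0 kcal/mol is computed as the reaction energy of the 3-pyridyl member, -20.5 kcal/mol as that of the ethyl member: the ethyl member is lower in reaction energy by 2.5 kcal/mol.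

The difference, the ethyl member's reaction energy less the 3-pyridyl member's, is what a formal exchange would cost or give: the ethyl member's reaction forwards together with the 3-pyridyl member's backwards.

On going from B3LYP/def2-SVP to B3LYP-D3(BJ)/def2-SVP the reaction energy of the 3-pyridyl member shifts by +0.5 kcal/mol, the one of the ethyl member by -0.2 kcal/mol; the difference reads -1.8 kcal/mol at B3LYP/def2-SVP and -2.5 kcal/mol at B3LYP-D3(BJ)/def2-SVP and so changes by 0.7 kcal/mol.

From 63 reactions of this class 58 pairs were formed and counted: a reaction energy shifts by 1.0 kcal/mol in the median, a difference by 0.4 kcal/mol (sizes only); eight in ten differences change by 1.0 kcal/mol at most; of 50 pairs with a lower member at B3LYP/def2-SVP, that member is still the lower at B3LYP-D3(BJ)/def2-SVP in 49, the other one in none, and the call is too close in 1; this pair is one of the pairs counted for the class.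

If a pair is a new one of this class, take the difference as it stands at B3LYP/def2-SVP and use that value at B3LYP-D3(BJ)/def2-SVP: eight pairs out of ten stay within 1.0 kcal/mol; in 49 of the 50 ranked pairs the lower member stays the same; a difference changes by 0.4 kcal/mol in the median, a reaction energy on its own shifts by 1.0 kcal/mol: at least twice as much; what is measured is the change of level, not the error of either level.

Held against that rule, this pair's difference changes by 0.7 kcal/mol, within the rule's 1.0 kcal/mol; and the ethyl member keeps the lower reaction energy from B3LYP/def2-SVP to B3LYP-D3(BJ)/def2-SVP.

How often such an estimate holds was counted on some computed cases of the class; for further cases it may hold less often.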